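Student: How high is the barrier of this fragmentation, and which of the changing bonds has come how far at its saddle point?

The problem as set: for `C=[C:4](C)/[N:6]=[C:3](/N)[NH:2]N>>C=[C:4](C)[NH:2]N.N[C:3]#[N:6]`, give the barrier above the reactant, and say how N2-C4 and C4-N6 stand relative to each other at the transition state. Bond orders (Wiberg, IAO basis) and IAO charges are ours, at B3LYP-D3(BJ)/def2-SVP on the geometries of the RGD1 data set. The saddle point and the energies are that set's own: electronic energies at B3LYP-D3/TZVP in the gas phase, each side as the set optimised it, each molecule on its own. The set assigned the saddle point to this reaction with a trained classifier, and it reports no path followed from it at a DFT level.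

Let us read the structures. In the reactant, C4 of the isopropenyl group is bonded to N6, N6 is doubly bonded to C3, and C3 carries an amino group and the hydrazinyl nitrogen N2. In the products, N2 sits on C4, and C3 and N6 make up the cyano group of `[N:6]#[C:3]N`. So N2-C4 forms, while C4-N6 breaks and N2-C3 breaks. The reacting atoms N2, C3, N6 and C4 form a ring of four atoms at the transition state.

The forecaster reasoned that a four-centre arrangement is electronically unfavourable and that the conjugation of the reactant would be given up in it. It reasoned that the amino group on C3 should help somewhat by donating into the developing cyano unit. The forecaster pictured N2 as largely detached from C3 while bridging toward C4. It thought that C4 could keep both nitrogens for a moment, so C4-N6 should be stretched but partly bonded.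

The climb comes out as a 79.8 kcal/mol barrier above the reactant. On this height, the blind forecast of 65.0 kcal/mol for the barrier came out 14.8 kcal/mol too low. The two products stand at a 22.1 kcal/mol reaction energy. The way back has a 57.7 kcal/mol reverse barrier above the separate products.

Now the geometry. The optimised saddle point has lengths of 1.67 Å for N2-C4 and 1.90 Å for C4-N6 and 1.50 Å for N2-C3 at the transition state. The forecast of 1.60 Å for C4-N6 came out 0.30 Å too short. For the other breaking bond, the forecast of 2.00 Å for N2-C3 came out 0.50 Å too long.

How far has each bond come? In bond-order terms, N2-C4 has made 61% of its change in bond order, and C4-N6 has made 56% of its change in bond order. Beside them, N2-C3 has made 23% of its change in bond order.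

In short: a barrier of 79.8 kcal/mol above the reactant at B3LYP-D3/TZVP; N2-C4 and C4-N6 equally far along at the transition state.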